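The bonds that have to be made and broken carry their atom labels in the reaction as drawn: `CC(=O)OCc1cccc[n:5]1.C[C:6](=[O:1])[O:2][OH:4]>>CC(=O)OCc1cccc[n+:5]1[O-:4].C[C:6]([OH:1])=[O:2]`. As drawn, from left to right, this step is an oxidation of a pyridine at nitrogen to its N-oxide by a peracid.

N5-O4 and H4-O1 are the two new bonds on the product side, and O4-H4 and O4-O2 are the two that are gone. On the left stands a pyridine ring of six atoms, with N5 as its nitrogen. One of the two ring carbons bonded to N5 carries a hydrogen, and the other carries a methylene group. That methylene group is joined through an oxygen to an acetyl group, and this oxygen and acetyl group form an ester. N5 has no bond to oxygen here and bears no formal charge. The second molecule on the left is the peracid: a methyl group stands on C6, C6 is double-bonded to O1 and single-bonded to O2, O2 is joined to O4, and O4 carries H4. On the right stand two molecules. One is the oxidised pyridine, in which N5 carries a formal positive charge and O4 a formal negative charge. The other is acetic acid, with the former H4 on O1. O4 passes from O2 to N5, and H4 passes from O4 to O1. At C6, the C6-O1 bond drops to a single bond and the O2-C6 bond rises to a double bond. O2 is the carbonyl oxygen of the acid, and O1 is its hydroxyl oxygen.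

The geometries come from B3LYP-D3(BJ)/def2-SVP and stay the same at both levels; each reaction energy is taken between the separate, relaxed molecules of the two sides; the comparison is of electronic energies in the gas phase. From B3LYP-D3(BJ)/def2-SVP to ωB97M-V/def2-TZVP this step's reaction energy goes from -26.9 kcal/mol to -22.8 kcal/mol: a shift of +4.1 kcal/mol. Among the 58 steps counted for this class, shifts run from +3.8 kcal/mol to +5.0 kcal/mol in eight cases of ten, with a median of +4.1 kcal/mol; among those counted, this step lies inside that span. Given a further step of the class, add 4.1 kcal/mol to the value at B3LYP-D3(BJ)/def2-SVP, and the result estimates its reaction energy at ωB97M-V/def2-TZVP, usually to within 0.9 kcal/mol (how far the span above reaches from its median); that margin is on the change of level alone. On this step -26.9 kcal/mol plus 4.1 kcal/mol gives -22.8 kcal/mol, which is the value computed at ωB97M-V/def2-TZVP to the tenth.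

How often such an estimate holds was counted on some computed cases of the class; for further cases it may hold less often.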